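`Clc1ccc([N:4]=[N+:7]=[N-:9])cc1.C[Se][CH:6]=[CH2:8]`

Two new bonds have to be made, N4-C6 and N9-C8, and I write them against the reaction as drawn: `Clc1ccc([N:4]=[N+:7]=[N-:9])cc1.C[Se][CH:6]=[CH2:8]>>C[Se][C@@H:6]1[N:4](c2ccc(Cl)cc2)[N:7]=[N:9][CH2:8]1`. The drawing shows no bond breaking outright. N4-N7 drops to a single bond. C6-C8 drops to a single bond. N9-N7 is drawn double on both sides, so I give it no word of change of my own.

Now I place the atoms. In `[N-:9]=[N+:7]=[N:4]c1ccc(Cl)cc1`, N4 carries the chlorophenyl ring, N7 is the central nitrogen with the formal plus charge, and N9 is the terminal nitrogen with the formal minus charge. In `[CH2:8]=[CH:6][Se]C`, C6 carries the selenium with its methyl group, and C8 is the methylene end. So the nitrogen bearing the ring goes to the carbon bearing selenium, and the terminal nitrogen goes to the methylene end. I count the ring in `C[Se][C@H]1CN=NN1c1ccc(Cl)cc1`: five atoms, three nitrogens and two carbons. That map is settled.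

As drawn, from left to right, this step is a 1,3-dipolar cycloaddition of an azide to an alkene.

I need my conventions in place. What follows is electronic energy at B3LYP-D3(BJ)/def2-SVP in the gas phase, with each barrier counted from the complex of the two partners, wherever nothing else is named. The bond orders are of Wiberg's kind, in the IAO basis.

Now I walk the path from the reactant end. Where does the transition state lie? The transition state is reached at 40% of the stretch of the path in which the bonds change. I look at N4-C6 and N9-C8 there. At 40% of the stretch of the path in which the bonds change, the electronic energy at B3LYP-D3(BJ)/def2-SVP in the gas phase is 20.2 kcal/mol above the complex of the two partners, with N4-C6 at 2.27 Å (bond order 0.26), N9-C8 at 2.04 Å (0.43). For the barrier itself I note a barrier that comes to 20.2 kcal/mol in electronic energy above the complex of the two partners at B3LYP-D3(BJ)/def2-SVP in the gas phase. Beside it stands a barrier that comes to 25.1 kcal/mol in electronic energy above the complex of the two partners at ωB97M-V/def2-TZVP//B3LYP-D3(BJ)/def2-SVP in the gas phase.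

I stay at the saddle point for two more questions. Which of the two new bonds has come further there? N9-C8 is further along than N4-C6 at the transition state. And how far has the pair come on average? The two forming bonds have made 35% of their change in bond order at the transition state, on average: by that measure (under 40% early, over 60% late) it is early; where it lies on the way, in per cent of the stretch, is another measure.

Now I take the whole stretch. Do the two bonds change together, or one after the other? Along the path N9-C8 changes before N4-C6. The path has a single stage.

I commit to that and move on down the path. Next I check N9-C8 and N4-C6 once again. At 75% of the stretch of the path in which the bonds change, the electronic energy at B3LYP-D3(BJ)/def2-SVP in the gas phase is 4.7 kcal/mol above the complex of the two partners, with N4-C6 at 1.92 Å (bond order 0.63), N9-C8 at 1.59 Å (0.90). From the point at 75% of that stretch the energy has 27.0 kcal/mol yet to fall to the minimum at the product end of the path. The step has a -22.3 kcal/mol reaction energy in electronic energy between the minima at the two ends of the path at B3LYP-D3(BJ)/def2-SVP in the gas phase.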